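`C[B:2](C)[CH2:7]/[CH:4]=[CH:3]\CC#N`

Boron carrying two methyl groups sits on the methylene carbon C7, C7 sits next to the alkene carbon C4, and the other alkene carbon, C3, carries a hydrogen and a methylene arm that ends in a cyano group: `C[B:2](C)[CH2:7]/[CH:4]=[CH:3]\CC#N>>C[B:2](C)[C@H:3](CC#N)[CH:4]=[CH2:7]`. The step drawn here, read from left to right, is a 1,3-borotropic shift of an allylboron compound.

The starting molecule is a neutral, open-chain compound with no ring anywhere. Boron, B2, has three carbon neighbours: its two methyl groups and C7. C7 bears two hydrogens besides boron. C4 bears one hydrogen and is double-bonded to C3. C3 bears one hydrogen as well, so each alkene carbon carries a single hydrogen. The double bond is drawn cis, with C7 and the methylene of the arm on the same side of it. The cyano group stands one methylene away from C3 and is bonded to none of the reacting atoms.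

Four bonds change, all among the atoms B2, C7, C4 and C3. B2-C3 forms. B2-C7 breaks. C7-C4 rises to a double bond. C4-C3 drops to a single bond. The two methyl groups stay on boron, and every hydrogen stays on its carbon. In the product, C3 bears boron, its hydrogen, the arm and C4: four different groups, drawn as a stereocentre of one set hand, where the reactant has none. C7 is now a terminal methylene with no boron on it, the end of a vinyl group on C3.

Geometries from B3LYP-D3(BJ)/def2-SVP; on them electronic energies in the gas phase, barriers from the reactant at its lowest located minimum. +1.7 kcal/mol: by so much this step's barrier moves from M06-2X/def2-TZVP, 14.7 kcal/mol, to ωB97M-V/def2-TZVP, 16.4 kcal/mol. The 131 steps of its class computed alike show +1.5 kcal/mol in the median for that change, eight of ten between +1.2 kcal/mol and +1.8 kcal/mol: this step lies inside that span. For a next step of this class computed alike: add the class's median to the barrier at M06-2X/def2-TZVP and allow for 0.3 kcal/mol: in eight of ten or more of these steps the sum lay that near the barrier at ωB97M-V/def2-TZVP. On this step itself 14.7 kcal/mol with the median added gives 16.2 kcal/mol, 0.2 kcal/mol from the 16.4 kcal/mol at ωB97M-V/def2-TZVP: within that allowance; without the median added the miss is 1.7 kcal/mol; this step is one of the 131 steps counted.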